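Two bonds have to be made in `Cl[C:5]#[N+:7][O-:2].C[C@H](Br)[CH:9]=[O:8]>>C[C@H](Br)[C@@H:9]1[O:2][N:7]=[C:5](Cl)[O:8]1`: C5-O8 and O2-C9. The step drawn here, read from left to right, is a 1,3-dipolar cycloaddition of a nitrile oxide to a carbonyl group. One reactant, `[O-:2][N+:7]#[C:5]Cl`, is the nitrile oxide: C5 carries a chlorine atom and a triple bond to N7, N7 carries the formal positive charge, and O2, singly bonded to N7, carries the formal negative charge. The other reactant, `C[C@H](Br)[CH:9]=[O:8]`, is an aldehyde: C9 bears one hydrogen and a double bond to O8, and its remaining neighbour is a carbon that bears bromine, a methyl group and a hydrogen, drawn with a defined configuration. The bonds of that carbon and the carbon-chlorine bond at C5 are drawn alike on both sides of the arrow. The new bonds join the two molecules at both ends of each reacting unit: C5 binds the carbonyl oxygen O8, and O2 binds the carbonyl carbon C9. No bond breaks in this step. O8-C9 drops to a single bond. C5-N7 is a triple bond as drawn in the nitrile oxide and a double bond as drawn in the product. The reacting atoms C5, N7, O2, C9 and O8 form a ring of five atoms at the saddle point. The product, `C[C@H](Br)[C@@H:9]1[O:2][N:7]=[C:5](Cl)[O:8]1`, holds a new five-membered ring and no formal charges; in it C5 bears chlorine, and C9, now drawn with a defined configuration of its own, bears a hydrogen, two ring oxygens and the bromine-bearing carbon. Counted from the separated molecules: electronic energies, gas phase, geometries from B3LYP-D3(BJ)/def2-SVP throughout. This step's barrier reads 6.8 kcal/mol at B3LYP-D3(BJ)/def2-SVP and 8.4 kcal/mol at B3LYP-D3(BJ)/def2-TZVP, a move by +1.6 kcal/mol. Among the 47 steps of its class computed alike the median move is +2.7 kcal/mol; between +1.5 kcal/mol and +3.6 kcal/mol lie eight of ten: this step lies inside that span. For a next step of this class computed alike: add the class's median to the barrier at B3LYP-D3(BJ)/def2-SVP and allow for 1.2 kcal/mol: in eight of ten or more of these steps the sum lay that near the barrier at B3LYP-D3(BJ)/def2-TZVP. For this step the sum is 9.5 kcal/mol and the barrier at B3LYP-D3(BJ)/def2-TZVP 8.4 kcal/mol: 1.1 kcal/mol apart, within the allowance; without the median added the miss is 1.6 kcal/mol; this step is one of the 47 steps counted.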